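A: The forecaster could see the two structures, the bonds that change, the level, the medium and what was asked. It could see no number of the calculation.

B: Then start from the drawing.

A: The step as drawn is `CC[C:1](=[O:7])/[C:8](c1cccnc1)=[C:4](/C)[O:9][SiH3:3]>>CC/[C:1]([O:7][SiH3:3])=[C:8](\c1cccnc1)[C:4](C)=[O:9]`.

B: Walk me through the atoms.

A: The silyl group, silicon with its three hydrogens, is bonded to O9 on the left and to O7 on the right. C1 carries O7 and the ethyl group, C4 carries O9 and the methyl group, and C8 between them carries the pyridyl ring on both sides. O7-Si3 forms and O9-Si3 breaks. C1-C8 rises to a double bond and C4-O9 rises to a double bond. O7-C1 drops to a single bond and C8-C4 drops to a single bond.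

B: Give the step its name.

A: The step drawn here, read from left to right, is a 1,5-shift of a silyl group between the two oxygens of a silyl enol ether of a 1,3-dicarbonyl compound.

B: What did the forecaster make of the silicon, with only that to go on?

A: The forecaster pictured silicon taking a fifth ligand between the two oxygens. It reasoned that the skeleton was delocalized, so the shift of the double bonds would cost little. The forecaster expected the stretching of the old silicon-oxygen bond to carry the barrier. It reasoned that a small silyl group and a bridging silicon would ease the passage, and it guessed a figure for the barrier on those grounds.

B: And the shape of the transition state?

A: The forecaster judged the two ends nearly alike, with an ethyl on C1 and a methyl on C4. It expected a central transition state from that likeness. The two silicon-oxygen distances should be stretched and nearly equal.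

B: Nearly, but with a difference between them?

A: The forecaster thought the breaking bond would be marginally shorter than the forming one, with the ethyl group near the accepting oxygen.

B: Now the calculation. Begin with the bond that breaks.

A: The optimised reactant has O9-Si3 at 1.73 Å at the reactant end of the path. The saddle point stretches this to O9-Si3 at 1.89 Å at the transition state. The forecast of 1.95 Å for O9-Si3 is 0.06 Å longer than the calculated value and counts as a hit.

B: And the bond that forms?

A: The optimised product has O7-Si3 at 1.73 Å at the product end of the path, and the saddle point has O7-Si3 at 1.89 Å at the transition state. The forecast of 1.98 Å for O7-Si3 is 0.09 Å longer than the calculated value and counts as a hit. O7-Si3 at the transition state, 1.89 Å, and O9-Si3, 1.89 Å, are about the same.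

B: Lengths are one measure. What do the bonds themselves look like at the saddle point?

A: Here the charges are IAO charges and the bond orders are of Wiberg's kind, in the IAO basis, at B3LYP-D3(BJ)/def2-SVP. The two silicon bonds show a bond order of 0.48 for O7-Si3 at the transition state and a bond order of 0.48 for O9-Si3.

B: What of the skeleton?

A: Along the carbon chain stand a bond order of 1.33 for C1-C8 and a bond order of 1.32 for C8-C4. The two carbon-oxygen bonds show a bond order of 1.39 for O7-C1 and a bond order of 1.40 for C4-O9.

B: Where does the charge sit on the atoms that trade the silyl group?

A: The oxygen that gives it up carries -0.52 e on O9 at the reactant end of the path and -0.46 e on O9 at the transition state. The oxygen that receives it carries -0.44 e on O7 at the reactant end of the path and -0.47 e on O7 at the transition state. Silicon itself has 0.86 e on Si3 at the reactant end of the path and 0.85 e on Si3 at the transition state.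

B: How far have the two silicon bonds come along the path?

A: O7-Si3 has made 58% of its change in bond order, and O9-Si3 has made 40% of its change in bond order. The two forming and breaking bonds have made 49% of their change in bond order on average.

B: And the look of the transition state as a whole?

A: The blind forecast that the transition state would be central holds: this is a central transition state.

B: That leaves the energies. How are they counted?

A: Throughout, barriers are counted from the reactant at its lowest located minimum; unless something else is named they are given in electronic energy, in the gas phase, at B3LYP-D3(BJ)/def2-TZVP//B3LYP-D3(BJ)/def2-SVP. The two sides of the step lie apart by a reaction energy of -0.1 kcal/mol in electronic energy between the separate, relaxed molecules of the two sides at B3LYP-D3(BJ)/def2-TZVP//B3LYP-D3(BJ)/def2-SVP in the gas phase.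

B: Does a continuum medium move the climb?

A: Going from the gas phase to the SMD (solvation model based on density) continuum model of acetonitrile at B3LYP-D3(BJ)/def2-SVP, in electronic energy, lowers the barrier, counted from the reactant at its lowest located minimum, by 1.5 kcal/mol. Going from the gas phase to the SMD (solvation model based on density) continuum model of toluene at B3LYP-D3(BJ)/def2-SVP, in electronic energy, moves the barrier, counted from the reactant at its lowest located minimum, by 0.6 kcal/mol, which counts as about the same.

B: And the height of the climb across the functionals and basis sets?

A: In the calculation, keeping the structures of the saddle point and of the minima on both sides as B3LYP-D3(BJ)/def2-SVP gave them, the barrier in electronic energy above the reactant at its lowest located minimum in the gas phase is 4.8 kcal/mol at B3LYP-D3(BJ)/def2-SVP, 4.4 kcal/mol at B3LYP/6-31G(d), 4.8 kcal/mol at M06-2X/6-31G(d), 4.1 kcal/mol at PBE0-D3(BJ)/def2-SVP and 4.7 kcal/mol at B3LYP-D3(BJ)/def2-TZVP. The blind forecast of 17.0 kcal/mol for the barrier in electronic energy above the reactant at its lowest located minimum at B3LYP-D3(BJ)/def2-TZVP//B3LYP-D3(BJ)/def2-SVP in the gas phase lies 12.3 kcal/mol over the calculated value.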